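The bonds at stake in `FC(F)(F)c1cs[c:8]([N:1]=[N+:4]=[N-:3])[n:5]1>>FC(F)(F)c1cs[c:8]2[n:1][n:4][n:3][n:5]12` are these: N5-N3 has to form, C8-N1 gains double-bond character, and N1-N4, N4-N3 and C8-N5 give up bond order, while no bond breaks. As drawn, from left to right, this step is an azide-tetrazole ring closure. The azide chain stands on C8, which lies between the sulfur atom and N5 in a five-membered ring, and the trifluoromethyl group sits on the carbon next to N5. The end atom of the chain, N3, is the atom that has to bond to the ring nitrogen N5, and C8, N1 and N4 link these two. The product is drawn with a second five-membered ring, four of its atoms nitrogen, fused to the original one. In the reactant N4 carries a formal positive charge and N3 a formal negative charge; the product is drawn with neither.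

How high is the saddle point on the way from one structure to the other, and what energy separates the two sides? The saddle point and the minima on both sides were optimised at B3LYP-D3(BJ)/def2-SVP, and each further level is a single point on those geometries. What follows is electronic energy at B3LYP-D3(BJ)/def2-SVP in the gas phase wherever nothing else is named, with each barrier counted from the reactant at its lowest located minimum. On these structures the step has a barrier of 26.4 kcal/mol in electronic energy above the reactant at its lowest located minimum at B3LYP-D3(BJ)/def2-SVP in the gas phase. For the two sides the calculation gives a reaction energy in electronic energy between the separate, relaxed molecules of the two sides at B3LYP-D3(BJ)/def2-SVP in the gas phase that comes to 10.6 kcal/mol.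

What does a single point with the basis set unchanged give? This single point yields a barrier of 27.1 kcal/mol in electronic energy above the reactant at its lowest located minimum at B3LYP/def2-SVP//B3LYP-D3(BJ)/def2-SVP in the gas phase. For the two sides it yields a reaction energy in electronic energy between the separate, relaxed molecules of the two sides at B3LYP/def2-SVP//B3LYP-D3(BJ)/def2-SVP in the gas phase that comes to 11.9 kcal/mol. Going from B3LYP-D3(BJ)/def2-SVP to B3LYP/def2-SVP//B3LYP-D3(BJ)/def2-SVP, in electronic energy in the gas phase, moves the barrier, counted from the reactant at its lowest located minimum, by 0.7 kcal/mol, which counts as about the same.

And at PBE0-D3(BJ)/def2-TZVP, where both the functional and the basis set are different? Here the saddle point comes out with a barrier of 24.9 kcal/mol in electronic energy above the reactant at its lowest located minimum at PBE0-D3(BJ)/def2-TZVP//B3LYP-D3(BJ)/def2-SVP in the gas phase. The two sides are then placed by a reaction energy in electronic energy between the separate, relaxed molecules of the two sides at PBE0-D3(BJ)/def2-TZVP//B3LYP-D3(BJ)/def2-SVP in the gas phase that comes to 5.4 kcal/mol. Going from B3LYP-D3(BJ)/def2-SVP to PBE0-D3(BJ)/def2-TZVP//B3LYP-D3(BJ)/def2-SVP, in electronic energy in the gas phase, lowers the barrier, counted from the reactant at its lowest located minimum, by 1.5 kcal/mol.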